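Let us begin at the reactant end of the path, with the two partners, `C#CCF` and `CB(Cl)Cl`. Here is the step as drawn, with labels on the atoms you need: `FC[C:4]#[CH:2].C[B:6](Cl)[Cl:8]>>C[B:6](Cl)/[CH:2]=[C:4](/CF)[Cl:8]`.

Read the labels with me. C2 is the end carbon of the alkyne, the one that bears hydrogen, and C4 is its neighbour, which bears the fluoromethyl group. B6 bears a methyl group and two chlorine atoms, and one of these chlorines is Cl8. Now compare the left side with the right. What do you see? C2-B6 forms, C4-Cl8 forms and B6-Cl8 breaks, so two new bonds appear and one is lost. C2-C4 is drawn triple on the left and double on the right. On the right, B6 keeps its methyl group and its other chlorine, and Cl8 is bonded to C4.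

The step drawn here, read from left to right, is a haloboration of an alkyne, boron and the halogen adding to one side over four centres.

You have the bonds; what you want next is how they move along the path. For that you need two conventions. Unless the sentence names something else, read every energy as electronic energy at B3LYP-D3(BJ)/def2-SVP in the gas phase and every barrier as measured from the complex of the two partners. Likewise, by bond order is meant the Wiberg bond order in the IAO basis, by charge the IAO charge.

B6 is the atom to watch, with C2 on one side of its ledger and Cl8 on the other. Look at B6 and C4: once 1% of the stretch of the path in which the bonds change lies behind, the electronic energy at B3LYP-D3(BJ)/def2-SVP in the gas phase has come to 7.0 kcal/mol above the complex of the two partners; C2-B6 measures 2.44 Å (bond order 0.10), C4-Cl8 measures 2.94 Å (0.00), B6-Cl8 measures 1.80 Å (1.10).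

Where does the transition state lie? The transition state is reached at 32% of the stretch of the path in which the bonds change. How high is it? In the calculation the climb comes out as a barrier of 19.9 kcal/mol at B3LYP-D3(BJ)/def2-SVP in the gas phase, in electronic energy, above the complex of the two partners. Beside that stands a barrier of 21.9 kcal/mol at ωB97M-V/def2-TZVP//B3LYP-D3(BJ)/def2-SVP in the gas phase, in electronic energy, above the complex of the two partners.

How far have the three bonds gone at that saddle point? Early or late is judged here by the bond orders: on average the three forming and breaking bonds have come 39% of their way at the transition state (early under 40%, late over 60%), which makes it early; the place on the way, in per cent of the stretch, is a second measure. Which has moved on further there, C2-B6 or B6-Cl8? C2-B6 is further along than B6-Cl8 at the transition state. And C2-B6 beside C4-Cl8? At the transition state, C4-Cl8 is less advanced than C2-B6.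

Now the two bonds at Cl8: do they change together or one after the other? Along the path B6-Cl8 and C4-Cl8 change together. The path has a single stage.

Stay with Cl8, then, and read its two bonds beside C2-B6: once 100% of the stretch of the path in which the bonds change lies behind, the electronic energy at B3LYP-D3(BJ)/def2-SVP in the gas phase has come to 13.5 kcal/mol below the complex of the two partners; C2-B6 measures 1.57 Å (bond order 0.97), C4-Cl8 measures 1.77 Å (0.99), B6-Cl8 measures 2.91 Å (0.05).

The path goes on beyond the point at 100% of that stretch: the energy there is still 4.8 kcal/mol above the minimum at the product end of the path. The calculation gives a reaction energy of -18.3 kcal/mol at B3LYP-D3(BJ)/def2-SVP in the gas phase, in electronic energy, between the minima at the two ends of the path.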